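In `N#Cc1ccc(/[CH:9]=[CH:7]/[O:3][CH2:1][CH:2]=[CH2:6])cc1` the six reacting atoms lie in one chain: C9, C7, O3, C1, C2, C6. C9 bears the para-cyanophenyl group and one hydrogen. The cyano group stands at the far para position of that ring. C7, the double-bond partner of C9, bears one hydrogen and is joined to the ether oxygen O3. On the other side of O3 stands the allyl unit: C1 and C6 are methylene carbons, C2 bears one hydrogen, and none of the three carries a substituent.

The change can be read from `N#Cc1ccc(/[CH:9]=[CH:7]/[O:3][CH2:1][CH:2]=[CH2:6])cc1>>N#Cc1ccc([C@H:9]([CH2:6][CH:2]=[CH2:1])[CH:7]=[O:3])cc1`. C9-C6 forms and O3-C1 breaks in the same step. C7-O3 rises to a double bond and C1-C2 rises to a double bond, while C9-C7 drops to a single bond and C2-C6 drops to a single bond. From the same reactant, both paths make and break the same bonds. The fork lies in shape: at the transition state the six reacting atoms form a ring, a chair on one path and a boat on the other.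

The forecaster reasoned that the open chain would have no tether to hold the ring in any shape. It reasoned that a chair should keep the carbon pairs facing each other staggered, while a boat would eclipse them. The forecaster thought that a boat would also push the aryl group on C9 closer to the allyl fragment. It reasoned that the cyano group should lower both barriers roughly equally. The forecaster expected that the chair transition state would be the lower one. It judged that the gap would be typical of a flexible acyclic ether and slightly enlarged by the aryl group.

What follows is electronic energy at ωB97M-V/def2-TZVP on geometries from B3LYP-D3(BJ)/def2-SVP in the gas phase wherever nothing else is named, with each barrier counted from the reactant at its lowest located minimum. The blind forecast that the chair path would have the lower barrier holds: the barrier in electronic energy above the reactant at its lowest located minimum at ωB97M-V/def2-TZVP//B3LYP-D3(BJ)/def2-SVP in the gas phase on the boat path, 36.0 kcal/mol, is higher than that on the chair path, 32.0 kcal/mol. On the size of the separation, the blind forecast of 5.0 kcal/mol for the gap by which the chair path would lie below the other, both barriers taken in electronic energy above the reactant at its lowest located minimum at ωB97M-V/def2-TZVP//B3LYP-D3(BJ)/def2-SVP in the gas phase, came out 1.0 kcal/mol too large, which counts as a hit.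

The chair path is favoured over the boat path, of the paths computed. In the calculation, the barrier in electronic energy above the reactant at its lowest located minimum at ωB97M-V/def2-TZVP//B3LYP-D3(BJ)/def2-SVP in the gas phase of the boat path lies 4.0 kcal/mol above that of the chair path. Both paths lead to `C=CC[C@H](C=O)c1ccc(C#N)cc1`, and the end of each path can be set beside the other. The reaction energy in electronic energy between the separate, relaxed molecules of the two sides at ωB97M-V/def2-TZVP//B3LYP-D3(BJ)/def2-SVP in the gas phase on the chair path, -14.5 kcal/mol, and that on the boat path, -14.9 kcal/mol, are about the same.

The next question concerns the two transition states themselves. Charges are IAO charges and bond orders are Wiberg bond orders in the IAO basis, at B3LYP-D3(BJ)/def2-SVP. The two paths are about the same in the mean share of their change in bond order that the two forming and breaking bonds have made, the charge on C9, the charge on O3, the charge on C1 and the charge on C6, all at the transition state. As to position, the transition state is central in both paths. The next bonds to ask about are C9-C6 and O3-C1. Take the chair: at the chair transition state, C9-C6 is less advanced than O3-C1. On the boat side, at the boat transition state, O3-C1 is further along than C9-C6. A single index places the two saddle points beside each other: the synchronicity at the boat transition state, 0.57, is smaller than that at the chair transition state, 0.65.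

Beside these stands one further pair of barriers: the barrier in electronic energy above the reactant at its lowest located minimum at B3LYP-D3(BJ)/def2-SVP in the gas phase on the boat path, 29.9 kcal/mol, is higher than that on the chair path, 26.7 kcal/mol.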